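`CO[C@@H:6]1[C:3](=O)[CH:9]=[C:4]1C(=O)N(C)C`

The bonds that change here are C3-C6, C3-C9, C4-C6 and C9-C4, and you can find each of them by its labels in `CO[C@@H:6]1[C:3](=O)[CH:9]=[C:4]1C(=O)N(C)C>>CO/[CH:6]=[C:4](/C(=O)N(C)C)[CH:9]=[C:3]=O`. The step drawn here, read from left to right, is an electrocyclic ring opening of a cyclobutenone to a vinylketene.

What are you looking at on the left? The reactant `CO[C@@H:6]1[C:3](=O)[CH:9]=[C:4]1C(=O)N(C)C` is a four-membered ring of carbons, and you walk round it as C3, C9, C4, C6 and back to C3. C3 is the ketone carbon: it carries the ring's carbonyl oxygen and no hydrogen. C9 bears one hydrogen and is joined to C4 by the ring's one carbon-carbon double bond. C4 bears no hydrogen; its substituent is the dimethylamide group, attached through the amide carbonyl carbon. C6 is the saturated ring carbon, a stereocentre that bears one hydrogen and the methoxy group, and it stands between C3 and C4.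

Which bond goes? Look at the single bond between the ketone carbon and the carbon with the methoxy group: C3-C6 breaks. No bond forms between new partners, and the other three changes are changes of order among atoms already joined. C3-C9 rises to a double bond, C4-C6 rises to a double bond, and C9-C4 drops to a single bond.

What is new on the right? You now have an open chain, `CO/[CH:6]=[C:4](\[CH:9]=[C:3]=O)C(=O)N(C)C`, with a ketene at its end: C3 bears its oxygen and a double bond to C9. C6 is now an alkene carbon, and the product is drawn with the methoxy group trans to the dimethylamide group across C4-C6.

Electronic energies in the gas phase, barriers from the reactant at its lowest located minimum; both levels on geometries from B3LYP-D3(BJ)/def2-SVP. This step's barrier reads 34.9 kcal/mol at M06-2X/def2-TZVP and 36.4 kcal/mol at ωB97M-V/def2-TZVP, a move by +1.5 kcal/mol. Among the 578 steps of its class computed alike the median move is +0.8 kcal/mol; between +0.4 kcal/mol and +1.2 kcal/mol lie eight of ten: this step lies over the upper end of that span. In eight of ten or more of these steps the class's median, added to the barrier at M06-2X/def2-TZVP, gave the barrier at ωB97M-V/def2-TZVP to within 0.4 kcal/mol: on a next step of the class computed alike allow for that much. This step's own sum, 35.7 kcal/mol, misses its barrier at ωB97M-V/def2-TZVP by 0.7 kcal/mol: more than the allowance.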